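`[Pd+:5](<-[P:4](C(C)(C)C)(C(C)(C)C)C(C)(C)C)(<-[OH:2][B-:8]([OH:7])([c:6]1sccc1)O)[c:1]1c(NS(=O)(c2ccccc2)=[O:3])cc(-c2ccncc2)cn1`

The pyridine ring sits on Pd5 through C1, and the thiophene ring sits on B8 through C6. Here is the step: `[Pd+:5](<-[P:4](C(C)(C)C)(C(C)(C)C)C(C)(C)C)(<-[OH:2][B-:8]([OH:7])([c:6]1sccc1)O)[c:1]1c(NS(=O)(c2ccccc2)=[O:3])cc(-c2ccncc2)cn1>>[Pd:5]([c:6]1cccs1)(<-[P:4](C(C)(C)C)(C(C)(C)C)C(C)(C)C)(<-[OH:2][B:8](O)[OH:7])[c:1]1ncc(-c2ccncc2)cc1NS(c1ccccc1)(=[O:3])=O`. The step is the transmetalation of an aryl boronate to palladium. I take all my numbers from one place. OrbMol v2 (a neural network potential) yielded energies and structures. I read palladium first. The phosphine is tri-tert-butylphosphine, bound through P4. Pd5 also holds O2, which carries a hydrogen and ties the metal to B8. Boron holds C6, O2 and a pair of further oxygens, each with its hydrogen, one of them H7. On the pyridine ring, the ring nitrogen lies on one side of C1. The carbon on the other side carries a sulfonamide nitrogen, with a phenyl group on sulfur, and O3 is a sulfonyl oxygen. Another pyridine ring hangs off the far side. The bond Pd5-C6 is completed, and C6-B8 is lost. The thiophene ring is the group on the move, and the pyridine ring stays on Pd5.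

Is the thiophene carbon already near palladium before the transfer starts? The drawing leaves it out, but C6 bridges B8 and Pd5 from the start. In the first minimum the angle Pd5-C6-B8 is 80°, at the saddle point 78°. What faces what on the metal? Around Pd5, C6 faces P4 and O2 faces C1 in the transition state. The angle P4-Pd5-C6 passes from 176° at the transition state to 169° in the second minimum. How far has the transfer gone at the top? At the saddle point Pd5-C6 is 2.14 Å; it is 2.34 Å in the first minimum and 2.03 Å in the second minimum. C6-B8 goes from 1.67 Å in the first minimum to 1.95 Å at the saddle. The total of the angles between the oxygens at B8 reads 343° at the saddle, against 331° in the first minimum and 360° in the second minimum. Does the rest of the shell around the metal hold? Pd5-C1 stands at 1.96 Å in the transition structure, against 1.95 Å in the first minimum and 1.97 Å in the second minimum. Pd5-O2 passes from 2.22 Å in the first minimum to 2.25 Å at the saddle. Does H7 find the sulfonyl oxygen along the way? At the transition state the distance H7···O3 comes to 3.4 Å; it is 3.6 Å in the first minimum and 2.3 Å in the second minimum. The potential aims to copy ωB97M-V/def2-TZVPD. Now I turn to the energies. The zero is the first minimum, in gas-phase electronic energy. The forward path takes a climb of 4.9 kcal/mol to the saddle point. One initial conformer lies behind the barrier. The second minimum sits 6.1 kcal/mol below the first. That leaves a barrier of 11.0 kcal/mol for the way back. What about the rest of the cycle? The remaining steps of the cycle were not computed.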